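`CC(=O)/[CH:1]=[N+:3](/C)[O-:6].CN(C)C(=O)[CH:2]=[CH2:5]`

I start with the ring of five reacting atoms, C1, N3, O6, C2 and C5, in `CC(=O)/[CH:1]=[N+:3](/C)[O-:6].CN(C)C(=O)[CH:2]=[CH2:5]>>CC(=O)[C@@H:1]1[N:3](C)[O:6][C@H:2](C(=O)N(C)C)[CH2:5]1`. The step drawn here, read from left to right, is a 1,3-dipolar cycloaddition of a nitrone to an alkene. Two bonds form: C1-C5 and O6-C2. C1-N3 drops to a single bond. C5-C2 drops to a single bond. C1 carries the acetyl group and C2 carries the dimethylcarbamoyl group. The transition state is exo, with dimethylcarbamoyl as the reference group.

So there is one saddle point. What number do I call its barrier? Which kind of energy do I use? Where do I start the count? I take these in turn.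

I fix the convention now: unless the sentence names something else, read every energy as electronic energy at ωB97M-V/def2-TZVP on geometries from B3LYP-D3(BJ)/def2-SVP in the gas phase and every barrier as measured from the separated molecules. The bare electronic energy comes out as a 7.4 kcal/mol barrier above the separated molecules, in electronic energy at ωB97M-V/def2-TZVP//B3LYP-D3(BJ)/def2-SVP in the gas phase. Next I add the vibrational ground state, and the calculation has a 9.0 kcal/mol barrier above the separated molecules, in electronic energy with zero-point energy at ωB97M-V/def2-TZVP//B3LYP-D3(BJ)/def2-SVP in the gas phase. Enthalpy is my next stop, with an 8.2 kcal/mol barrier above the separated molecules, in enthalpy at ωB97M-V/def2-TZVP//B3LYP-D3(BJ)/def2-SVP in the gas phase. Then I go to free energy and write down a 23.4 kcal/mol barrier above the separated molecules, in free energy (harmonic, 1 atm) at ωB97M-V/def2-TZVP//B3LYP-D3(BJ)/def2-SVP in the gas phase.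

Now the soft vibrations. In the treatment after Grimme, each vibration's entropy lies between that of a harmonic oscillator and that of a free rotor, the softer the vibration the closer to the rotor, while zero-point energy and enthalpy stay harmonic. That treatment yields a 23.6 kcal/mol barrier above the separated molecules, in free energy (low modes after Grimme, 1 atm) at ωB97M-V/def2-TZVP//B3LYP-D3(BJ)/def2-SVP in the gas phase.

The standard state is next. I note a 21.5 kcal/mol barrier above the separated molecules, in free energy (harmonic, 1 M) at ωB97M-V/def2-TZVP//B3LYP-D3(BJ)/def2-SVP in the gas phase. With the low modes treated after Grimme as well, I note a 21.7 kcal/mol barrier above the separated molecules, in free energy (low modes after Grimme, 1 M) at ωB97M-V/def2-TZVP//B3LYP-D3(BJ)/def2-SVP in the gas phase.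

Now I move the zero to the complex of the two partners. From that minimum, the computed electronic energy is a 15.8 kcal/mol barrier above the complex of the two partners, in electronic energy at ωB97M-V/def2-TZVP//B3LYP-D3(BJ)/def2-SVP in the gas phase. From the same minimum, I also have a 19.0 kcal/mol barrier above the complex of the two partners, in free energy (harmonic, 1 M) at ωB97M-V/def2-TZVP//B3LYP-D3(BJ)/def2-SVP in the gas phase.

How far apart do the two zeros lie? Counted from the complex of the two partners the barrier in electronic energy at B3LYP-D3(BJ)/def2-SVP in the gas phase is 10.7 kcal/mol higher than counted from the separated molecules. One caution: in a basis of this size each partner borrows the other's basis functions once the two are close, which lowers the complex and the transition state by a few kcal/mol against the separated molecules (basis-set superposition).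

Where does the step lead? The path ends with a -25.8 kcal/mol reaction energy between the minima at the two ends of the path, in electronic energy at ωB97M-V/def2-TZVP//B3LYP-D3(BJ)/def2-SVP in the gas phase. Beside it stands a -18.1 kcal/mol reaction energy between the minima at the two ends of the path, in electronic energy at B3LYP-D3(BJ)/def2-SVP in the gas phase.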